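Student: How high is the barrier for closing `C=C(N=O)/C(N)=C\O` to the ring compound `C=C1[C@H](O)C(N)=[N+]1[O-]`, and what does the transition state look like?

Tutor: Let me begin with what a forecaster thought on seeing only the drawn structures, and then go through the calculation item by item. The forecaster pictured a skeletal rearrangement in which a carbon walks from carbon to nitrogen while a ring closes in the same step. You can read the bookkeeping off the labelled reaction, `C=[C:6]([N:8]=[O:1])/[C:4](N)=[CH:7]\O>>C=[C:6]1[N+:8]([O-:1])=[C:4](N)[C@H:7]1O`. In the reactant C4 carries the amino group and is joined to C6 on one side and to the enol carbon C7 on the other. C6 carries the terminal methylene group and the nitroso group, whose nitrogen is N8. In the product C4-C6 is broken. C4-N8 is a new bond, and C6-C7 is a new bond as well. The atoms C6, N8, C4 and C7 now make up a four-membered ring, in which N8 is drawn with a positive formal charge and O1 with a negative one.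

From there the forecaster reasoned toward the barrier. It thought that the amino group could steady positive character on C4 while that carbon lets go of C6. It reasoned that the nitroso nitrogen should accept the migrating carbon readily, and, mistakenly, that the enol should make C7 ready to attack C6 (in fact the enol oxygen pushes electron density toward C4, and it is the amino group that pushes it toward C7). Even so, the forecaster judged that three bond changes packed into a single step would be costly. It expected further cost from the extended conjugation that would be given up and from the small ring that would be taken on. The barrier it expected was therefore one that an ordinary thermal reaction would not easily pass.

For the geometry the forecaster argued from the product. It assumed that a small, charge-separated ring would pull the transition state toward itself, so that the saddle point should come late. It pictured the old bond from C4 to C6 as stretched well beyond its starting length, and it expected the new bond from C4 to N8 to be fairly short yet still clearly stretched against a finished bond.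

Now to the calculation, beginning with the geometry. The new bond to nitrogen is the natural place to look, and the optimised saddle point has C4-N8 at 1.46 Å at the transition state; for reference, the same contact ends as C4-N8 at 1.33 Å at the product end of the path. The blind forecast of 1.85 Å for C4-N8 at the transition state is 0.39 Å longer than the calculated value.

Next comes the bond that has to go. It starts out as C4-C6 at 1.48 Å at the reactant end of the path, and the saddle point shows C4-C6 at 1.58 Å at the transition state. On this length, the forecast of 2.05 Å for C4-C6 is 0.47 Å longer than the calculated value. The ring-closing contact completes the set: C4-C6 at the transition state, 1.58 Å, is shorter than C6-C7, 2.10 Å.

How far has each bond come in electronic terms? A word on the measure: by bond order is meant the Wiberg bond order in the IAO basis, by charge the IAO charge, at B3LYP-D3(BJ)/def2-SVP. By that measure C4-N8 stands at 65% of its change in bond order at the transition state, while C6-C7 stands at 36% of its change in bond order. For the breaking bond, C4-C6 stands at 39% of its change in bond order. As for the sequence, along the path C4-N8 changes before C4-C6, and along the path C6-C7 and C4-C6 change together. Averaging over them, on average the three forming and breaking bonds stand at 47% of their change in bond order at the transition state. That brings us to the place of the saddle point on the path: the blind forecast that the transition state would be late does not hold: the transition state is central.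

Finally your first question, the height. The convention needs stating once: barriers are counted from the minimum at the reactant end of the path; unless something else is named they are given in electronic energy, in the gas phase, at M06-2X/def2-TZVP//B3LYP-D3(BJ)/def2-SVP. The two ends of the path are separated by a reaction energy of -7.0 kcal/mol in electronic energy between the minima at the two ends of the path at M06-2X/def2-TZVP//B3LYP-D3(BJ)/def2-SVP in the gas phase. The climb to the saddle point comes out as a barrier of 68.2 kcal/mol in electronic energy above the minimum at the reactant end of the path at M06-2X/def2-TZVP//B3LYP-D3(BJ)/def2-SVP in the gas phase. The blind forecast of 45.0 kcal/mol for the barrier in electronic energy above the minimum at the reactant end of the path at M06-2X/def2-TZVP//B3LYP-D3(BJ)/def2-SVP in the gas phase lies 23.2 kcal/mol under the calculated value.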